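The forecaster could see the two drawn reactants, the two drawn products, the list of bonds that change and the name of the method; no computed length, bond order or energy was available to it. The reactants are the alkene `C[C:3](C)=[CH2:9]` and the geminal diol `O[CH:2](O)[CH3:5]`, and the products are `O[C:2](O)=[CH2:5]` and `C[CH:3](C)[CH3:9]`. In the diol, C2 carries two hydroxyl groups and the hydrogen H2, and its neighbour C5 is a methyl carbon that holds H5. In the alkene, C3 carries two methyl groups and is doubly bonded to the methylene carbon C9. Between the reactant side and the product side, C2-H2 breaks and C5-H5 breaks. H2-C3 forms and H5-C9 forms. C2-C5 rises to a double bond, whereas C3-C9 drops to a single bond. The atoms C2, H2, C3, C9, H5 and C5 make up a ring of six atoms at the saddle point.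

The forecaster pictured both hydrogens being handed over within this ring with no ionic or radical species needed. It reasoned that the barrier should be high, because two strong bonds from carbon to hydrogen would be given up with only partial repayment at the saddle point. The forecaster thought that the two hydroxyl groups on C2 would weaken the bond to H2 and would stabilise the emerging double bond. The forecaster judged that saturating the alkene should roughly pay for desaturating the diol, so that the reaction would be close to thermoneutral. From this balance it expected a central transition state, with breaking and forming bonds of like length. Each of these bonds was expected to be stretched beyond a normal bond from carbon to hydrogen. For the hydrogen H2 the forecaster guessed a slightly closer contact to C2 than to C3.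

The geometry comes before the energies. For the four bonds to hydrogen the calculation gives 1.38 Å for H2-C3 and 1.33 Å for H5-C9 and 1.32 Å for C2-H2 and 1.45 Å for C5-H5 at the transition state. Around H2 the two contacts can be set beside those around H5: H2-C3 at the transition state, 1.38 Å, is longer than H5-C9, 1.33 Å, and C5-H5 at the transition state, 1.45 Å, is longer than C2-H2, 1.32 Å. For what follows, charges are IAO charges and bond orders are Wiberg bond orders in the IAO basis, at B3LYP-D3(BJ)/def2-SVP on the data set's geometries. On the hydrogen H2 the calculation gives C2-H2 with a bond order of 0.49 at the transition state and H2-C3 with a bond order of 0.43. The two carbon-carbon bonds of the ring appear as C2-C5 with a bond order of 1.29 and C3-C9 with a bond order of 1.29. For the ring as a whole, the four forming and breaking bonds have made 51% of their change in bond order on average.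

The question of height needs a convention: barriers are counted from the separate reactants, each as the data set optimised it on its own; unless something else is named they are given in electronic energy, in the gas phase, at B3LYP-D3/TZVP. The energies are the RGD1 data set's own, at B3LYP-D3/TZVP; the set assigned the saddle point to this reaction with a trained classifier and reports no path followed from it at a DFT level; bond orders and charges are ours, at B3LYP-D3(BJ)/def2-SVP on the data set's geometries. For the forward direction the calculation gives a 50.7 kcal/mol barrier in electronic energy at B3LYP-D3/TZVP in the gas phase (above the separate reactants, each as the data set optimised it on its own). The balance between the two sides is, by the calculation, a reaction energy of 3.6 kcal/mol in electronic energy at B3LYP-D3/TZVP in the gas phase (between the molecules of the two sides, each as the data set optimised it on its own). For the back reaction the calculation gives a 47.1 kcal/mol reverse barrier in electronic energy at B3LYP-D3/TZVP in the gas phase (above the separate products, each as the data set optimised it on its own).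

The verdicts can now be taken item by item. On the height: the blind forecast of 46.0 kcal/mol for the barrier in electronic energy at B3LYP-D3/TZVP in the gas phase (above the separate reactants, each as the data set optimised it on its own) came out 4.7 kcal/mol too low. On the position of the saddle point: the blind forecast that the transition state would be central holds: the transition state is central. On the forming bond to H2: the blind forecast of 1.42 Å for H2-C3 at the transition state came out 0.04 Å too long, which counts as a hit. On the breaking bond to H2: the forecast of 1.38 Å for C2-H2 came out 0.06 Å too long, which counts as a hit. A second calculation, at the more reliable ωB97M-V/def2-TZVP//B3LYP-D3(BJ)/def2-SVP and with each molecule at its lowest located minimum, gives this step a forward barrier of 58.1 kcal/mol and a reaction energy of -1.1 kcal/mol.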